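How high is the barrier when this ring moves? I begin with the drawing.

`COc1cc(N)c(Cl)cc1C(=O)[NH:8][CH:7]1[CH2:2][CH2:1][N:4]([CH2:6]C)[CH2:5][CH2:3]1`

I read it from the left. A benzene ring carries a methoxy group, an amino group and a chlorine. The methoxy group sits beside the carbonyl carbon, the amino group stands opposite that carbon, and the chlorine lies beside the amino group. The carbonyl carbon bonds to N8, and N8 bonds to C7 of a saturated ring.

The motion is a piperidine ring leaving its chair.

I walk round that ring: C1-C2, C2-C7, C7-C3, C3-C5, C5-N4, and N4 back to C1. C7 and N4 face each other across it, with a pair of methylene carbons along each side.

The neural network potential OrbMol v2 supplied both energies and geometries.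

The ring carries two groups. The amide hangs on C7 through N8, and an ethyl group hangs on N4 through C6. Every bond stays in place, and start and end are drawn alike. The drawing leaves the shape open, and I have questions.

How do the two groups stand at the start? In the chair, N8 on C7 is axial and C6 on N4 is equatorial. Must this be the ring's lower chair? A chair with an axial group need not be the lower of the ring's two chairs. Where does the ring go? The ring begins as a chair and ends as a twist-boat. How puckered is it at each point? The ring's puckering amplitude reads 0.58 Å at the top, against 0.57 Å in the chair and 0.79 Å in the twist-boat. What do the angles at N4 do? In the chair the angle sum at N4 is about 335°, at the top 330°, in the twist-boat about 335°.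

The potential aims to copy ωB97M-V/def2-TZVPD.

Now I turn to the energies.

Barriers count from the first minimum, in gas-phase electronic energy.

The ring makes a climb of 12.0 kcal/mol to the saddle point.

The path was traced from one starting conformer.

The end lies 6.6 kcal/mol above the start. That leaves 5.4 kcal/mol for the reverse step.

This is the first leg of a ring inversion; the way on to the other chair was not computed.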